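Which groups sit on the reacting atoms in `CS[C:8]([O:7][CH2:3][C:1](c1ccccc1)=[CH2:6])=[S:4]>>CS[C:8](=[O:7])[S:4][CH2:6][C:1](c1ccccc1)=[CH2:3]`? C1 carries the phenyl ring and links C3 to C6. C3 is a methylene bound to O7, and C6 is the methylene end of the double bond to C1. C8 bears O7, the thiocarbonyl sulfur S4 and a methylthio group.

What does the drawing demand? S4-C6 forms and O7-C3 breaks. C8-O7 rises to a double bond, S4-C8 drops to a single bond, C3-C1 rises to a double bond and C1-C6 drops to a single bond. The step drawn here, read from left to right, is a concerted [3,3] rearrangement of an O-allylic thiono compound to the S-allylic thiolo compound. The transition state has a chair ring of six atoms.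

What height should such a step have? The forecaster reasoned that the large, soft sulfur S4 would attack C6 easily. The thiocarbonyl should weaken O7-C3 by taking up electron density. The phenyl on C1 should lower the barrier through conjugation. The forecaster expected the loss of the carbon-oxygen bond to cost real energy at the transition state. The forecaster reasoned that a strong carbonyl in place of the thiocarbonyl would outweigh the weaker carbon-sulfur single bond, so the step should run downhill.

A number needs a convention: energies are given in electronic energy at ωB97M-V/def2-TZVP//B3LYP-D3(BJ)/def2-SVP in the gas phase, unless something else is named, and a barrier is counted from the reactant at its lowest located minimum. The calculation finds a 29.5 kcal/mol barrier in electronic energy above the reactant at its lowest located minimum at ωB97M-V/def2-TZVP//B3LYP-D3(BJ)/def2-SVP in the gas phase. The blind forecast of 25.0 kcal/mol for the barrier in electronic energy above the reactant at its lowest located minimum at ωB97M-V/def2-TZVP//B3LYP-D3(BJ)/def2-SVP in the gas phase was 4.5 kcal/mol too low.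

Is the bare electronic energy the right quantity to quote? The vibrational correction yields a 27.9 kcal/mol barrier in electronic energy with zero-point energy above the reactant at its lowest located minimum at ωB97M-V/def2-TZVP//B3LYP-D3(BJ)/def2-SVP in the gas phase. The next step brings a 27.7 kcal/mol barrier in enthalpy above the reactant at its lowest located minimum at ωB97M-V/def2-TZVP//B3LYP-D3(BJ)/def2-SVP in the gas phase. The free energy of activation is the difference in free energy between the transition state and the reactant, the quantity that governs the rate of a step. For that quantity the saddle point has a 28.6 kcal/mol barrier in free energy (harmonic, 1 atm) above the reactant at its lowest located minimum at ωB97M-V/def2-TZVP//B3LYP-D3(BJ)/def2-SVP in the gas phase. What do the low modes do? Their treatment gives a 28.3 kcal/mol barrier in free energy (low modes after Grimme, 1 atm) above the reactant at its lowest located minimum at ωB97M-V/def2-TZVP//B3LYP-D3(BJ)/def2-SVP in the gas phase. And the standard state? A change of it gives a 28.6 kcal/mol barrier in free energy (harmonic, 1 M) above the reactant at its lowest located minimum at ωB97M-V/def2-TZVP//B3LYP-D3(BJ)/def2-SVP in the gas phase. The low-mode version stands at a 28.3 kcal/mol barrier in free energy (low modes after Grimme, 1 M) above the reactant at its lowest located minimum at ωB97M-V/def2-TZVP//B3LYP-D3(BJ)/def2-SVP in the gas phase.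

From where is all this counted? Every barrier so far starts from the reactant at its lowest located minimum. The minimum at the reactant end of the path is a starting point of its own, and from there the count gives a 23.8 kcal/mol barrier in electronic energy above the minimum at the reactant end of the path at ωB97M-V/def2-TZVP//B3LYP-D3(BJ)/def2-SVP in the gas phase.

Where does the step lead? The path shows a reaction energy of -9.3 kcal/mol in electronic energy between the minima at the two ends of the path at ωB97M-V/def2-TZVP//B3LYP-D3(BJ)/def2-SVP in the gas phase. It also has a reaction energy of -7.1 kcal/mol in electronic energy between the minima at the two ends of the path at B3LYP-D3(BJ)/def2-SVP in the gas phase. The step gives a reaction energy of -14.8 kcal/mol in electronic energy between the separate, relaxed molecules of the two sides at ωB97M-V/def2-TZVP//B3LYP-D3(BJ)/def2-SVP in the gas phase. The blind forecast of -16.0 kcal/mol for the reaction energy in electronic energy between the separate, relaxed molecules of the two sides at ωB97M-V/def2-TZVP//B3LYP-D3(BJ)/def2-SVP in the gas phase was 1.2 kcal/mol too low, which counts as a hit.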